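Bonds to make and break in `CC(C)(C)/[N:5]=[CH:6]/[C:4](C)=[N+:2]=[N-:3]>>CC(C)(C)[n:5]1[cH:6][c:4](C)[n:2][n:3]1`: N5-N3 forms, joining the imine nitrogen to the terminal diazo nitrogen, and this is the one new bond of the step. Every other change is a shift of bond order along a chain of atoms already in place, and all the links of that chain survive. The step drawn here, read from left to right, is a ring closure of an alpha-diazoimine to a 1,2,3-triazole.

Note to self: read the reactant `C[C:4](/[CH:6]=[N:5]/C(C)(C)C)=[N+:2]=[N-:3]` atom by atom along the chain, in the order N5, C6, C4, N2, N3. N5 is the imine nitrogen. It carries the tert-butyl group and is double-bonded to C6. C6 is the imine carbon, carries one hydrogen, and is joined to C4 by a single bond. C4 is the diazo carbon. It carries the methyl group and is drawn with a double bond to N2. N2 is the central diazo nitrogen with the formal plus charge, and N3 is the terminal one with the formal minus charge. N3 has one neighbour, N2. The two ends of this five-atom chain are N5 and N3, so joining them closes a ring.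

Now the other side. The product `C[c:4]1[cH:6][n:5](C(C)(C)C)[n:3][n:2]1` has a five-membered ring and no formal charges. Its ring runs N5, C6, C4, N2, N3 and back to N5, so the tert-butyl nitrogen ends up bonded to N3 as well as to C6. Draw the ring with alternating bonds: C6-C4 gains double-bond character, and N5-C6 and C4-N2 each drop to a single bond. N2-N3 is the end link of the diazo unit on the left and a ring bond on the right. The substituents stay on the atoms that held them: tert-butyl on N5, hydrogen on C6, methyl on C4, with N2 and N3 bare on both sides of the arrow.

Counted from the minimum at the reactant end of the path, the energies are electronic, at B3LYP-D3(BJ)/def2-SVP in the gas phase; how far a bond has come is measured by the share made of its change in Wiberg bond order from end to end of the path. The step has a barrier of 6.0 kcal/mol and a reaction energy of -26.7 kcal/mol. The saddle point has N5-N3 at 2.33 Å (bond order 0.29). There the forming bond has come 18% of its way; in its class, 54 steps computed alike, the median is 20% and eight of ten lie between 16% and 23%: this step lies inside that span. These steps split at their median reaction energy, -22.4 kcal/mol: the more downhill half has its saddle points at a median of 19%, the other half at 21%: in this class the bonds have come less far at the saddle points of the more downhill steps; this step is of the more downhill half. Three classes, computed alike and ordered by their median reaction energies, each with that median and, behind it, the median of how far the bonds have come at its saddle points: 233 steps of the kind a 1,3-dipolar cycloaddition of a diazo compound to an alkyne: -44.0 kcal/mol, 27%; this step's own class, 54 steps: -22.4 kcal/mol, 20%; 409 steps of the kind a retro-hetero-Diels-Alder loss of carbon dioxide from a 3,6-dihydro-2-pyranone to a diene: -0.4 kcal/mol, 53%. A next step of this step's class has 4 points to allow for around the class's median: eight of ten or more of its steps keep within that; less far the more downhill that next step is.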